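`C[C:1](C)=[N+:8]=[N-:9].O=[N+]([O-])c1ccc([C:5](c2ccccc2)=[S:4])cc1`

The ring to watch has five atoms: C1, N8 and N9 come from the diazo compound, C5 and S4 from the thiocarbonyl group. The reaction as drawn is `C[C:1](C)=[N+:8]=[N-:9].O=[N+]([O-])c1ccc([C:5](c2ccccc2)=[S:4])cc1>>C[C:1]1(C)[N:8]=[N:9][C@@:5](c2ccccc2)(c2ccc([N+](=O)[O-])cc2)[S:4]1`. As drawn, from left to right, this step is a 1,3-dipolar cycloaddition of a diazo compound to a thiocarbonyl group. The other way round in which these two partners could join is not computed here, so this calculation says nothing on which way round is preferred.

On the left, C1 carries two methyl groups and a double bond to N8. N8 holds the formal positive charge, and N9, at the open end of the chain, holds the formal negative charge. In the other partner, C5 carries a plain phenyl ring and a phenyl ring with a nitro group opposite the point of attachment, and it is double-bonded to S4. On the right, these atoms are joined in one ring, in the order C1, N8, N9, C5, S4 and back to C1. Two bonds form: C1-S4 and N9-C5. C1-N8 drops to a single bond, and S4-C5 drops to a single bond. The ring as drawn has a double bond between N8 and N9. S4 is bonded to both C1 and C5, and the two nitrogens form the other bridge between those carbons. C1 and C5 each have four single bonds in the drawn ring.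

Throughout, energies are given in electronic energy at B3LYP-D3(BJ)/def2-SVP in the gas phase, unless something else is named, and a barrier is counted from the complex of the two partners. For the bonds, bond orders are Wiberg bond orders in the IAO basis. The drawing leaves some things open: where the transition state lies on the path, how high it stands, and how much the forming bonds have changed there.

Take the atom pairs C1, S4 and N9, C5 in the computed path: at 26% of the stretch of the path in which the bonds change the electronic energy at B3LYP-D3(BJ)/def2-SVP in the gas phase is 3.4 kcal/mol above the complex of the two partners, with C1-S4 at 2.52 Å (bond order 0.23), N9-C5 at 2.47 Å (0.17).

Where does the transition state lie? The transition state comes at 38% of the stretch of the path in which the bonds change. How high does it stand? The calculation gives a barrier in electronic energy above the complex of the two partners at B3LYP-D3(BJ)/def2-SVP in the gas phase that comes to 4.1 kcal/mol. Beside it stands a barrier in electronic energy above the complex of the two partners at ωB97M-V/def2-TZVP//B3LYP-D3(BJ)/def2-SVP in the gas phase that comes to 3.6 kcal/mol.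

How much have the forming bonds changed at the transition state? The two forming bonds have made 29% of their change in bond order at the transition state, on average: by that measure (under 40% early, over 60% late) it is early; where it lies on the way, in per cent of the stretch, is another measure. The path runs in one stage.

Beyond the transition state, read C1, S4 and N9, C5 again: at 76% of the stretch of the path in which the bonds change the electronic energy at B3LYP-D3(BJ)/def2-SVP in the gas phase is 5.3 kcal/mol below the complex of the two partners, with C1-S4 at 2.00 Å (bond order 0.81), N9-C5 at 1.93 Å (0.62).

Note that the point at 76% of that stretch is not the path's end: its energy stands 12.7 kcal/mol above the minimum at the product end of the path. The step comes with a -18.0 kcal/mol reaction energy in electronic energy between the minima at the two ends of the path at B3LYP-D3(BJ)/def2-SVP in the gas phase. For steps much like this one the more reliable ωB97M-V/def2-TZVP puts the reaction energy about 10 kcal/mol lower than B3LYP-D3(BJ)/def2-SVP does, which would make it about -28 kcal/mol for this step.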